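The bonds to be made and changed can be named by the atom labels of the drawn reaction: `CC(=O)c1ccc([C:9](=[O:6])[CH:10]=[C:4]=[O:1])cc1.[CH2:7]=[O:3]>>CC(=O)c1ccc([C:9]2=[CH:10][C:4](=[O:1])[O:3][CH2:7][O:6]2)cc1`. As drawn, from left to right, this step is a [4+2] cycloaddition of an alpha-oxoketene with a carbonyl compound to a 1,3-dioxin-4-one.

One molecule, `CC(=O)c1ccc([C:9](=[O:6])[CH:10]=[C:4]=[O:1])cc1`, is a benzene ring with two groups para to each other. One of them is an acetyl group, which carries no labels and keeps all its bonds as drawn. The other is the reacting chain. The ring holds the ketone carbon C9, which is double-bonded to O6 and single-bonded to C10. C10 bears one hydrogen and is double-bonded to C4, and C4 is double-bonded to O1. The other molecule, `[CH2:7]=[O:3]`, is formaldehyde: C7 bears two hydrogens and is double-bonded to O3.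

Two bonds form, O6-C7 and C4-O3. The oxygen of the formaldehyde thus ends up on the ketene carbon C4, and the ketone oxygen O6 ends up on the formaldehyde carbon C7. O6-C9 drops to a single bond. C10-C4 drops to a single bond, and so does C7-O3. C9-C10 rises to a double bond. No atom leaves, and both molecules end up in one product.

What is new in that product is a six-membered ring, with a methylene carbon between its two ring oxygens and a ring carbonyl group next to the ring double bond. The aryl group stays on C9, C10 keeps its hydrogen, and C4 now bears O1 and O3.

Gas phase, electronic energies, barriers from the complex of the two partners; the geometries come from B3LYP-D3(BJ)/def2-SVP. The two molecules first bind to a complex that lies 3.3 kcal/mol below them at B3LYP/def2-SVP; from the separated molecules the saddle point stands at 2.1 kcal/mol: the barriers here count from the complex, where the climb starts. The depth of the complex is no sharp number here: in a double-zeta basis close partners borrow each other's basis functions, and that lowers both the complex and the transition state by a few kcal/mol against the separated molecules. This step's barrier is 5.4 kcal/mol at B3LYP/def2-SVP and 4.6 kcal/mol at B3LYP-D3(BJ)/def2-SVP: it moves by -0.8 kcal/mol. In its class, 248 steps computed alike, the same change comes to -0.7 kcal/mol in the median and to between -1.7 kcal/mol and +1.4 kcal/mol in eight of ten: this step lies inside that span. For a next step of this class computed alike: add the class's median to the barrier at B3LYP/def2-SVP and allow for 2.1 kcal/mol: in eight of ten or more of these steps the sum lay that near the barrier at B3LYP-D3(BJ)/def2-SVP. This step's own sum, 4.7 kcal/mol, misses its barrier at B3LYP-D3(BJ)/def2-SVP by 0.1 kcal/mol: within the allowance; without the median added the miss is 0.8 kcal/mol; this step is one of the 248 steps counted.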